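`Br[C:3]([CH:6]=[CH2:7])=[CH2:4].Fc1cc(F)cc([CH:9]=[O:1])c1`

When the bromo group on C3 of `Br[C:3]([CH:6]=[CH2:7])=[CH2:4]` gives way to a methylsulfonyl group, what happens at the carbon-oxygen bond that forms right beside it?

The bromo member is drawn as `Br[C:3]([CH:6]=[CH2:7])=[CH2:4].Fc1cc(F)cc([CH:9]=[O:1])c1>>Fc1cc(F)cc([C@@H:9]2[CH2:7][CH:6]=[C:3](Br)[CH2:4][O:1]2)c1`, and the methylsulfonyl member as `CS(=O)(=O)[C:3]([CH:6]=[CH2:7])=[CH2:4].Fc1cc(F)cc([CH:9]=[O:1])c1>>CS(=O)(=O)[C:3]1=[CH:6][CH2:7][C@@H:9](c2cc(F)cc(F)c2)[O:1][CH2:4]1`. In each, the diene meets the same aldehyde, `[O:1]=[CH:9]c1cc(F)cc(F)c1`. Two bonds form: C7-C9 joins one end of the diene to the carbonyl carbon, and C4-O1 joins the other end to the carbonyl oxygen. The reacting atoms form a ring of six atoms at the transition state, endo in each member. The one group that varies sits on C3. C3 forms neither new bond, but it is bonded directly to C4, and so it stands next to an atom of C4-O1. C7 lies two bonds away from C3, through C6.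

Two questions are open. How high is the barrier in each member? And does the change reach only the bond beside it, or also C7-C9 at the other end of the diene?

Here the level is ωB97M-V/def2-TZVP//B3LYP-D3(BJ)/def2-SVP in the gas phase, energies are told in electronic energy and a barrier is measured from the separated molecules, save where something else is named. Going from the bromo member to the methylsulfonyl member lowers the barrier in electronic energy above the separated molecules at ωB97M-V/def2-TZVP//B3LYP-D3(BJ)/def2-SVP in the gas phase by 5.4 kcal/mol, from 25.1 kcal/mol to 19.7 kcal/mol.

Now the transition states themselves, where charges are IAO charges and bond orders are Wiberg bond orders in the IAO basis, at B3LYP-D3(BJ)/def2-SVP. As for their position on the path, the transition state is central in both members. The bond beside the changed group comes up for inspection here. How much of its change has C4-O1 made in each member? In the calculation, the share of its change in bond order that C4-O1 has made at the transition state of the bromo member, 43%, is smaller than that at the transition state of the methylsulfonyl member, 49%.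

Then the other new bond, C7-C9, along with the charges on the carbon atoms that take part. The two members are about the same in the share of its change in bond order that C7-C9 has made, the charge on C7, the charge on C4 and the charge on C9, all at the transition state. Within the bromo member, C7-C9 and C4-O1 are about equally far along at the transition state of the bromo member.

What charge sits on the aldehyde oxygen? The calculation places -0.42 e on O1 at the transition state of the bromo member and -0.40 e on O1 at the transition state of the methylsulfonyl member.

The step ends in the rings `Fc1cc(F)cc([C@@H:9]2[CH2:7][CH:6]=[C:3](Br)[CH2:4][O:1]2)c1` and `CS(=O)(=O)[C:3]1=[CH:6][CH2:7][C@@H:9](c2cc(F)cc(F)c2)[O:1][CH2:4]1`. As drawn, C6-C3 rises to a double bond, while C7-C6, C3-C4 and C9-O1 each drop to a single bond. Between the two ends of the step, the reaction energy in electronic energy between the separate, relaxed molecules of the two sides at ωB97M-V/def2-TZVP//B3LYP-D3(BJ)/def2-SVP in the gas phase for the methylsulfonyl member, -28.2 kcal/mol, is lower than that for the bromo member, -26.5 kcal/mol.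

What of the barriers at the level used for the geometries? The barrier in electronic energy above the separated molecules at B3LYP-D3(BJ)/def2-SVP in the gas phase for the methylsulfonyl member, 13.0 kcal/mol, is lower than that for the bromo member, 19.8 kcal/mol.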